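`[CH:3]#[N+:5][NH-:8].COC(=O)c1ccc([C:7]#[CH:6])cc1>>COC(=O)c1ccc(-[c:7]2[nH:8][n:5][cH:3][cH:6]2)cc1`

`[CH:3]#[N+:5][NH-:8].Fc1c(F)c(F)c([C:7]#[CH:6])c(F)c1F>>Fc1c(F)c(F)c(-[c:7]2[nH:8][n:5][cH:3][cH:6]2)c(F)c1F`

The two reactions shown share their class: either one, taken from left to right as drawn, is a 1,3-dipolar cycloaddition of a nitrile imine to an alkyne.

Notes to self: the single change is the group on C7, which is 4-(methoxycarbonyl)phenyl in the 4-(methoxycarbonyl)phenyl member and pentafluorophenyl in the pentafluorophenyl member. The left-hand side holds two molecules in both members. One is the nitrile imine, the open chain C3-N5-N8, with a triple bond between C3 and N5, a formal plus charge on N5 and a formal minus charge on N8. The other is a terminal alkyne, with a triple bond between C6 and C7, hydrogen on C6 and the member's aryl group on C7. The right-hand side is one molecule with a new ring of five atoms, running C7, N8, N5, C3, C6, and the formal charges are gone. For both members, the new bonds are C3-C6 and N8-C7, and these two close the ring. No bonded pair of atoms comes apart. What is gone is the two triple bonds: C3-N5 and C6-C7 are ring bonds on the right-hand side. The aryl group sits directly on C7, an atom whose bonds change. On the left-hand side C7 is an alkyne carbon, and on the right-hand side it is the ring carbon between C6 and N8. In the 4-(methoxycarbonyl)phenyl member, the ester group stands para, across the benzene ring from the carbon bonded to C7. In the pentafluorophenyl member, fluorine occupies all five remaining positions of that ring, two of them next to the carbon bonded to C7.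

The same structures, those optimised at B3LYP-D3(BJ)/def2-SVP, are used at both levels; a reaction energy is, for both members, the difference between the separate, relaxed molecules of the two sides, left-hand side subtracted from right-hand side; reaction energies are ranked with their signs, the more negative being the lower, and not ranked at 1.0 kcal/mol or less apart; the four reaction energies are electronic energies, computed for the gas phase.

At B3LYP/def2-SVP, -105.3 kcal/mol is computed as the reaction energy of the 4-(methoxycarbonyl)phenyl member, -107.2 kcal/mol as that of the pentafluorophenyl member, so that the pentafluorophenyl member lies 1.9 kcal/mol lower.

The reaction energies at B3LYP-D3(BJ)/def2-SVP are -110.7 kcal/mol (the 4-(methoxycarbonyl)phenyl member) and -112.6 kcal/mol (the pentafluorophenyl member); the two differ by 1.9 kcal/mol, with the pentafluorophenyl member the lower.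

The pentafluorophenyl member's reaction energy less the 4-(methoxycarbonyl)phenyl member's equals the energy of an exchange on paper, in which the pentafluorophenyl member's reaction runs forwards and the 4-(methoxycarbonyl)phenyl member's backwards.

The step from B3LYP/def2-SVP to B3LYP-D3(BJ)/def2-SVP changes the reaction energy of the 4-(methoxycarbonyl)phenyl member by -5.4 kcal/mol and that of the pentafluorophenyl member by -5.4 kcal/mol: the difference stays at -1.9 kcal/mol, the same to the tenth.

For this class the count runs over 190 pairs, which draw on 199 reactions: one reaction energy shifts by 7.4 kcal/mol and a pair's difference by 0.5 kcal/mol (median sizes); in eight pairs out of ten the difference changes by 1.1 kcal/mol at most; of 147 pairs with a lower member at B3LYP/def2-SVP, that member is still the lower at B3LYP-D3(BJ)/def2-SVP in 132, the other one in none, and the call is too close in 15; this pair was itself counted for the class.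

In the case of one more pair from this class, take the difference as it stands at B3LYP/def2-SVP and use that value at B3LYP-D3(BJ)/def2-SVP: eight pairs out of ten stay within 1.1 kcal/mol; the lower member stays the lower in 132 of 147 pairs that can be ranked; one reaction energy alone shifts by 7.4 kcal/mol in the median, at least double the 0.5 kcal/mol of a difference; agreement between the two settings is counted; the accuracy of either level is a separate matter.

The rule holds exactly here: the difference is the same to the tenth at both settings; and the pentafluorophenyl member keeps the lower reaction energy from B3LYP/def2-SVP to B3LYP-D3(BJ)/def2-SVP.

How often such an estimate holds was counted on some computed cases of the class; for further cases it may hold less often.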